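Draw the two aldehydes side by side, `C[CH2:2][CH2:6][CH:8]=O` and `C[C@@H](O)[CH2:2][CH2:6][CH:8]=O`, and the working end looks the same in both. The aldehyde carbon C8 carries H8, its neighbour C6 carries H6, and C6 is joined to C2. The one change sits on C2, which bears a methyl group in one member and a 1-hydroxyethyl group in the other. That puts the group directly on a reacting atom, with the hydroxyl on the carbon next to C2, and none of the group's own bonds change.

For the methyl member the reaction is `C[CH2:2][CH2:6][CH:8]=O>>C[CH3:2].O=[C:8]=[CH2:6]`. In the same step C2-C6 breaks, C2-H6 forms, C6-H6 breaks, C6-H8 forms and C8-H8 breaks. H6 moves from C6 to C2, and H8 moves from C8 to C6. One fragment leaves as `C=C=O` in both members, the other as `CC` or `CC(C)O`.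

From the structures one would expect the group's inductive influence to neither help nor hurt much. The forecaster reasoned that the hydroxyl could reach the aldehyde oxygen in the reactant and would lower the minimum at that end of the path. The forecaster expected that contact to be partly lost on the way to the transition state. The forecaster concluded that the methyl member would have the lower barrier, with a gap set by the part of the contact given up.

Unless something else is named, an energy here is an electronic energy at ωB97M-V/def2-TZVP on geometries from B3LYP-D3(BJ)/def2-SVP in the gas phase, and a barrier is counted from the minimum at the reactant end of the path. The blind forecast that the methyl member would have the lower barrier does not hold: the barrier in electronic energy above the minimum at the reactant end of the path at ωB97M-V/def2-TZVP//B3LYP-D3(BJ)/def2-SVP in the gas phase for the methyl member, 92.9 kcal/mol, is higher than that for the 1-hydroxyethyl member, 91.6 kcal/mol. On the size of the gap, the blind forecast of 1.5 kcal/mol for the gap by which the methyl member would lie below the other, both barriers taken in electronic energy above the minimum at the reactant end of the path at ωB97M-V/def2-TZVP//B3LYP-D3(BJ)/def2-SVP in the gas phase, came out 2.8 kcal/mol too large. Going from one member to the other, the barrier in electronic energy above the minimum at the reactant end of the path at ωB97M-V/def2-TZVP//B3LYP-D3(BJ)/def2-SVP in the gas phase of the 1-hydroxyethyl member lies 1.3 kcal/mol below that of the methyl member.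

The group stands on C2. The natural place to begin is C2-H6, the bond that forms on that carbon. Bond orders are Wiberg bond orders in the IAO basis, at B3LYP-D3(BJ)/def2-SVP. For this bond, the share of its change in bond order that C2-H6 has made at the transition state of the methyl member, 75%, is smaller than that at the transition state of the 1-hydroxyethyl member, 82%. At C6-H6, the bond that H6 leaves, the share of its change in bond order that C6-H6 has made at the transition state of the 1-hydroxyethyl member, 82%, is larger than that at the transition state of the methyl member, 76%, and C6-H6 at the transition state of the methyl member, 1.53 Å, is shorter than that bond at the transition state of the 1-hydroxyethyl member, 1.65 Å.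

Now each member on its own. Set against the two bonds around H8, C2-H6 is further along than C6-H8 at the transition state of the methyl member, and C6-H6 is further along than C8-H8 at the transition state of the methyl member. Turning to the other member, at the transition state of the 1-hydroxyethyl member, C6-H6 and C2-H6 are about equally far along, and C2-C6 is further along than C6-H8 at the transition state of the 1-hydroxyethyl member.

Laid out bond by bond, the methyl member has 1.16 Å for C2-H6 and 1.79 Å for C6-H8 and 1.53 Å for C6-H6 and 1.18 Å for C8-H8 and 2.54 Å for C2-C6 at the transition state of the methyl member. The 1-hydroxyethyl member has 1.14 Å for C2-H6 and 1.77 Å for C6-H8 and 1.65 Å for C6-H6 and 1.18 Å for C8-H8 and 2.56 Å for C2-C6 at the transition state of the 1-hydroxyethyl member. Across the pair, the two members are about the same in the C2-H6 distance, the C6-H8 distance, the C8-H8 distance, the C2-C6 distance, the share of its change in bond order that C6-H8 has made, the share of its change in bond order that C8-H8 has made and the share of its change in bond order that C2-C6 has made, all at the transition state. Placed on the path, the transition state is central in both members. For where the step ends, the reaction energy in electronic energy between the minima at the two ends of the path at ωB97M-V/def2-TZVP//B3LYP-D3(BJ)/def2-SVP in the gas phase for the methyl member, 18.9 kcal/mol, and that for the 1-hydroxyethyl member, 18.0 kcal/mol, are about the same.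

Does the barrier go along with the C6-H6 distance at the transition state?

In this pair the lower barrier in electronic energy above the minimum at the reactant end of the path at ωB97M-V/def2-TZVP//B3LYP-D3(BJ)/def2-SVP in the gas phase goes with the longer C6-H6 distance at the transition state.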